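The nitrile sulfide `CC(C)(C)[C:4]#[N+:5][S-:7]` carries a tert-butyl group on C4; N5 stands between C4 and the terminal atom S7, and as drawn N5 bears a positive and S7 a negative formal charge. The alkene `CS[CH:1]=[CH2:2]` carries a methylthio group on C1, with its sulfur bonded directly to that carbon, while C2 is a methylene end. The reaction as drawn is `CC(C)(C)[C:4]#[N+:5][S-:7].CS[CH:1]=[CH2:2]>>CS[C@@H:1]1[C:4](C(C)(C)C)=[N:5][S:7][CH2:2]1`. As drawn, from left to right, this step is a 1,3-dipolar cycloaddition of a nitrile sulfide to an alkene. Comparing the two sides, C4-C1 forms and S7-C2 forms, so the carbon bearing the tert-butyl group ends up bonded to the carbon bearing the methylthio group, and the terminal sulfur ends up bonded to the methylene carbon. C1-C2 drops to a single bond. C4-N5 is drawn as a triple bond on the left and as a double bond on the right. The product is drawn with a five-membered ring that holds one nitrogen and one sulfur, and it carries no formal charge. Its ring sulfur is bonded to the ring nitrogen and to a methylene carbon. The tert-butyl group stays on C4 and the methylthio group on C1.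

Throughout, energies are given in electronic energy at B3LYP-D3(BJ)/def2-SVP in the gas phase, unless something else is named, and a barrier is counted from the complex of the two partners; the bond orders are of Wiberg's kind, in the IAO basis. The path is followed from the reactant end, and the atoms to look at are C4 and C1, and S7 and C2. 3% into the stretch of the path in which the bonds change, the electronic energy at B3LYP-D3(BJ)/def2-SVP in the gas phase stands at 8.6 kcal/mol above the complex of the two partners; C4-C1 is 2.71 Å long (bond order 0.05), S7-C2 is 2.95 Å long (0.07). How high does the energy stand at the top of the path? The calculation gives a barrier of 15.2 kcal/mol in electronic energy above the complex of the two partners at B3LYP-D3(BJ)/def2-SVP in the gas phase. Beside it stands a barrier of 18.2 kcal/mol in electronic energy above the complex of the two partners at ωB97M-V/def2-TZVP//B3LYP-D3(BJ)/def2-SVP in the gas phase. Where does the transition state lie? The transition state comes at 41% of the stretch of the path in which the bonds change. Judged by how far the bond changes have come, the transition state is early. How many stages does the path have? The path has a single stage. Do C4-C1 and S7-C2 change together or one after the other? S7-C2 and C4-C1 are about equally far along at the transition state. C4-C1 reaches half of its change at 53% of the stretch of the path in which the bonds change, and S7-C2 reaches half of its change at 54% of that stretch. The atoms to look at next are again C4, C1, S7 and C2. 51% into the stretch of the path in which the bonds change, the electronic energy at B3LYP-D3(BJ)/def2-SVP in the gas phase stands at 13.7 kcal/mol above the complex of the two partners; C4-C1 is 2.12 Å long (bond order 0.45), S7-C2 is 2.56 Å long (0.44). At 51% of that stretch the path is not yet at its end: the energy there lies 46.9 kcal/mol above the minimum at the product end of the path. The step has a -33.2 kcal/mol reaction energy in electronic energy between the minima at the two ends of the path at B3LYP-D3(BJ)/def2-SVP in the gas phase. On the same geometries the more reliable ωB97M-V/def2-TZVP gives this step a reaction energy of -40.9 kcal/mol.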